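What does the barrier of this step come to in two kinds of calculation, and what do I allow for on a next step of its class?

Start with the drawing, `CC[C:2]#[N+:8][CH-:10]/[CH:7]=[CH:9]\[CH3:6]>>CC/[CH:2]=[N:8]/[CH:10]=[CH:7]\[CH:9]=[CH2:6]`: an ethyl group sits on C2, which is triply bonded to N8, and C6 is a methyl carbon attached to C9. The step drawn here, read from left to right, is a [1,6] shift of hydrogen from a methyl group, cis to the dipole on the far carbon of the vinyl group, to the nitrile carbon of a C-vinyl nitrile ylide, giving a 2-azatriene. N8 bears the formal positive charge and its neighbour C10 the formal negative charge, and C10 carries one hydrogen. Along the chain, C10 is joined to C7, and C7 is double-bonded to C9. In the step, H6-C6 breaks and H6-C2 forms. C6-C9 rises to a double bond, C7-C10 rises to a double bond, and C9-C7 drops to a single bond. The product carries no formal charges: C2 now bears the former H6 and the ethyl group and is double-bonded to N8, and C6 is a terminal methylene.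

Gas phase, electronic energies, barriers from the reactant at its lowest located minimum; the geometries come from B3LYP-D3(BJ)/def2-SVP. 15.8 kcal/mol at M06-2X/def2-TZVP, 14.9 kcal/mol at ωB97M-V/def2-TZVP: this step's barrier moves by -0.9 kcal/mol between the two. In its class the 166 steps computed alike have a median move of -1.0 kcal/mol; eight of ten of those steps lie between -1.5 kcal/mol and -0.7 kcal/mol: this step lies inside that span. On a next step computed alike the M06-2X/def2-TZVP barrier and the class's median together estimate the barrier that ωB97M-V/def2-TZVP would give, allowance 0.5 kcal/mol: eight of ten or more of the steps counted came within the allowance. The bare distance between this step's two barriers is 0.9 kcal/mol; with the median added the sum reads 14.8 kcal/mol and misses by 0.1 kcal/mol: within the allowance. This step belongs to the 166 steps counted.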